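`C/[N+:8]([CH2-:2])=[CH:9]\C.C[CH:6]=[CH2:4]`

What changes in this cycloaddition with propene when the methyl group on C9 of the dipole becomes an acetyl group?

Let us begin with the drawings. The methyl member is `C/[N+:8]([CH2-:2])=[CH:9]\C.C[CH:6]=[CH2:4]>>C[N:8]1[CH2:2][CH2:4][C@@H:6](C)[C@H:9]1C`, and the acetyl member is `CC(=O)/[CH:9]=[N+:8](\C)[CH2-:2].C[CH:6]=[CH2:4]>>CC(=O)[C@H:9]1[N:8](C)[CH2:2][CH2:4][C@H:6]1C`. In both, N8 carries a methyl group, C2 is a bare methylene end and C9 carries the group that varies. In propene, C6 carries the methyl group and C4 is the bare end. C9-C6 and C2-C4 form, C6-C4 and N8-C9 drop to single bonds, and a ring of five atoms closes. The changed group sits directly on C9, and C9 itself takes a new bond.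

The forecaster reasoned that a methyl group on C9 would push the filled orbital of the dipole upward and add little else. The forecaster pictured the dipole donating from that filled orbital into propene. An acetyl group should do the opposite by pulling the negative charge into its carbonyl. The forecaster argued that this would leave the separated dipole stabilized. It reasoned that the energy needed to localize the charge again for bond formation would appear directly in the barrier. The forecaster expected the methyl member to have the lower barrier, and it guessed a size for the gap.

The level is ωB97M-V/def2-TZVP//B3LYP-D3(BJ)/def2-SVP in the gas phase, the energies are given in electronic energy and a barrier is counted from the separated molecules, unless something else is named. On the order of the two barriers, the blind forecast that the methyl member would have the lower barrier holds: the barrier in electronic energy above the separated molecules at ωB97M-V/def2-TZVP//B3LYP-D3(BJ)/def2-SVP in the gas phase for the methyl member, -1.2 kcal/mol, is lower than that for the acetyl member, 5.5 kcal/mol. The blind forecast of 4.0 kcal/mol for the gap by which the methyl member would lie below the other, both barriers taken in electronic energy above the separated molecules at ωB97M-V/def2-TZVP//B3LYP-D3(BJ)/def2-SVP in the gas phase, came out 2.7 kcal/mol too small. In the calculation, the barrier in electronic energy above the separated molecules at ωB97M-V/def2-TZVP//B3LYP-D3(BJ)/def2-SVP in the gas phase of the methyl member lies 6.7 kcal/mol below that of the acetyl member.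

Now look at each transition state. The bond orders are of Wiberg's kind, in the IAO basis, at B3LYP-D3(BJ)/def2-SVP. The methyl member's transition state is endo, and the acetyl member's is endo, with the acetyl carbonyl turned s-cis to the reacting N8-C9 double bond beside it. The bond at the changed atom is C9-C6: the share of its change in bond order that C9-C6 has made at the transition state of the acetyl member, 24%, is larger than that at the transition state of the methyl member, 18%. The other forming bond is C2-C4: the share of its change in bond order that C2-C4 has made at the transition state of the methyl member, 20%, is smaller than that at the transition state of the acetyl member, 38%. At the transition state of the methyl member, C2-C4 and C9-C6 are about equally far along. On how evenly the two bonds change, the synchronicity at the transition state of the acetyl member, 0.78, is smaller than that at the transition state of the methyl member, 0.95. The transition state is early in both members.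

Now the other end of the step: the reaction energy in electronic energy between the separate, relaxed molecules of the two sides at ωB97M-V/def2-TZVP//B3LYP-D3(BJ)/def2-SVP in the gas phase for the methyl member, -76.8 kcal/mol, is lower than that for the acetyl member, -60.0 kcal/mol.

Both forming bonds in one figure: the mean share of their change in bond order that the two forming bonds have made at the transition state of the methyl member, 19%, is smaller than that at the transition state of the acetyl member, 31%. Does the barrier go along with that mean share of bond change at the transition state?

In this pair the lower barrier in electronic energy above the separated molecules at ωB97M-V/def2-TZVP//B3LYP-D3(BJ)/def2-SVP in the gas phase goes with the smaller mean share of their change in bond order that the two forming bonds have made at the transition state.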